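`CC(C)(C)[S@:1](=O)[O:4][CH2:2][C:8](CC#N)=[CH2:7]`

The bonds at stake are C7-S1 and C2-O4, in `CC(C)(C)[S@:1](=O)[O:4][CH2:2][C:8](CC#N)=[CH2:7]>>CC(C)(C)[S:1](=O)([CH2:7][C:8](CC#N)=[CH2:2])=[O:4]`. C7-S1 forms and C2-O4 breaks. The step drawn here, read from left to right, is a [2,3] rearrangement of an allyl sulfinate to an allyl sulfone.

Reading the drawing: S1 carries a tert-butyl group and a doubly bonded oxygen, and O4 links it to the methylene carbon C2. C2 sits on C8, and C8 also bears the cyanomethyl chain and the methylene end C7. The allyl unit has to shift as well: C7-C8 drops to a single bond, and C8-C2 rises to a double bond. O4-S1 gains double-bond character. At the transition state the reacting atoms form a ring of five atoms.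

Open questions for later me: does C2-O4 go first, or C7-S1, or do they move in step? And where does the saddle point lie between the two ends?

Yardsticks from the end points: the reactant has C2-O4 measuring 1.43 Å at the reactant end of the path, and the product has C7-S1 measuring 1.84 Å at the product end of the path. The saddle point has 2.53 Å for C7-S1 and 2.07 Å for C2-O4 at the transition state.

Now for how far each bond has come. The charges are IAO charges and the bond orders are of Wiberg's kind, in the IAO basis, at B3LYP-D3(BJ)/def2-SVP. C2-O4 has made 63% of its change in bond order at the transition state, while C7-S1 has made 30% of its change in bond order. Along the path C2-O4 changes before C7-S1, and along the path the bonds change in one stage. On average the two forming and breaking bonds stand at 47% of their change in bond order at the transition state, and the transition state is central.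

Which atoms take up the charge as the bonds shift? On the oxygen, the calculation has a charge of -0.57 e on O4 at the reactant end of the path against a charge of -0.76 e on O4 at the transition state. On the sulfur, it has a charge of 1.18 e on S1 at the reactant end of the path against a charge of 1.38 e on S1 at the transition state.

Next, how high is the pass, and where does the step end? For the energies, unless something else is named, an energy here is a free energy (low modes after Grimme, 1 M) at ωB97M-V/def2-TZVP on geometries from B3LYP-D3(BJ)/def2-SVP in the gas phase and a barrier is counted from the minimum at the reactant end of the path. The climb comes out as a barrier of 36.4 kcal/mol at ωB97M-V/def2-TZVP//B3LYP-D3(BJ)/def2-SVP in the gas phase, in free energy (low modes after Grimme, 1 M), above the minimum at the reactant end of the path. The end of the step sits at a reaction energy of -9.7 kcal/mol at ωB97M-V/def2-TZVP//B3LYP-D3(BJ)/def2-SVP in the gas phase, in free energy (low modes after Grimme, 1 M), between the minima at the two ends of the path.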